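`C[C:1]1=[C:9]([N+](=O)[O-])[C:6](=[O:4])[C:3](=[O:7])[N:10]1C`

The five-membered ring of the reactant carries a methyl group on C1, a nitro group on C9 and a methyl group on N10, and its two adjacent carbonyl carbons are C6, bearing O4, and C3, bearing O7. C3 stands between C6 and N10. The step as drawn is `C[C:1]1=[C:9]([N+](=O)[O-])[C:6](=[O:4])[C:3](=[O:7])[N:10]1C>>C/[C:1]([C:9]([N+](=O)[O-])=[C:6]=[O:4])=[N:10]\C.[C-:3]#[O+:7]`.

As drawn, from left to right, this step is a loss of carbon monoxide from a pyrrole-2,3-dione to an imidoylketene.

Two bonds break, N10-C3 and C3-C6, so C3 leaves the ring with O7. C3-O7 rises to a triple bond, N10-C1 rises to a double bond, C9-C1 drops to a single bond and C6-C9 rises to a double bond, and the remaining atoms form an open chain with a ketene at C6.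

The forecaster pictured a concerted process. The forecaster argued that the N10-C3 bond had partial amide character and would resist cleavage. Repulsion between the adjacent carbonyls should weaken C3-C6 beforehand. The nitro group on C9 should stabilise the emerging ketene carbon and should lower the barrier. The forecaster reasoned that carbon monoxide was a very stable molecule, but that the product ketene was a high-energy group. Trading an amide-type bond and a carbon-carbon bond for a ketene pi bond and an imine pi bond should leave the step uphill. The forecaster expected conjugation with the nitro group to limit the cost.

The structures supply no energy of their own, and a convention has to be fixed first. The level is ωB97M-V/def2-TZVP//B3LYP-D3(BJ)/def2-SVP in the gas phase and the energies are given in electronic energy, unless something else is named; a barrier is counted from the reactant at its lowest located minimum. For this saddle point the calculation finds a barrier of 44.4 kcal/mol in electronic energy above the reactant at its lowest located minimum at ωB97M-V/def2-TZVP//B3LYP-D3(BJ)/def2-SVP in the gas phase. The blind forecast of 37.0 kcal/mol for the barrier in electronic energy above the reactant at its lowest located minimum at ωB97M-V/def2-TZVP//B3LYP-D3(BJ)/def2-SVP in the gas phase lies 7.4 kcal/mol under the calculated value.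

That figure is one of several correct ways to quote the same saddle point. The next entry in the sequence is a barrier of 41.0 kcal/mol in electronic energy with zero-point energy above the reactant at its lowest located minimum at ωB97M-V/def2-TZVP//B3LYP-D3(BJ)/def2-SVP in the gas phase. The enthalpy of activation is the enthalpy of the saddle point minus that of the reactant, and it takes in zero-point and thermal vibrational terms at constant pressure. The following entry is a barrier of 41.7 kcal/mol in enthalpy above the reactant at its lowest located minimum at ωB97M-V/def2-TZVP//B3LYP-D3(BJ)/def2-SVP in the gas phase. Free energy comes in as a barrier of 39.9 kcal/mol in free energy (harmonic, 1 atm) above the reactant at its lowest located minimum at ωB97M-V/def2-TZVP//B3LYP-D3(BJ)/def2-SVP in the gas phase. Changing the standard state gives a barrier of 39.9 kcal/mol in free energy (harmonic, 1 M) above the reactant at its lowest located minimum at ωB97M-V/def2-TZVP//B3LYP-D3(BJ)/def2-SVP in the gas phase. Treating the low modes separately brings a barrier of 40.1 kcal/mol in free energy (low modes after Grimme, 1 atm) above the reactant at its lowest located minimum at ωB97M-V/def2-TZVP//B3LYP-D3(BJ)/def2-SVP in the gas phase. The changed standard state then gives a barrier of 40.1 kcal/mol in free energy (low modes after Grimme, 1 M) above the reactant at its lowest located minimum at ωB97M-V/def2-TZVP//B3LYP-D3(BJ)/def2-SVP in the gas phase.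

The structures can also stay fixed while the method changes. Keeping the structures of the saddle point and of the minima on both sides as B3LYP-D3(BJ)/def2-SVP gave them, the barrier in electronic energy above the reactant at its lowest located minimum in the gas phase is 48.1 kcal/mol at B3LYP-D3(BJ)/def2-SVP, 44.6 kcal/mol at M06-2X/def2-TZVP, 51.5 kcal/mol at PBE0-D3(BJ)/def2-TZVP, 48.9 kcal/mol at ωB97X-D/6-311+G(d,p) and 44.4 kcal/mol at ωB97M-V/def2-TZVP. Each of these values can be read against the method that supplied the geometry. In electronic energy in the gas phase, the change from B3LYP-D3(BJ)/def2-SVP to M06-2X/def2-TZVP//B3LYP-D3(BJ)/def2-SVP lowers the barrier, counted from the reactant at its lowest located minimum, by 3.5 kcal/mol. In the next comparison, in electronic energy in the gas phase, the change from B3LYP-D3(BJ)/def2-SVP to PBE0-D3(BJ)/def2-TZVP//B3LYP-D3(BJ)/def2-SVP raises the barrier, counted from the reactant at its lowest located minimum, by 3.4 kcal/mol. Finally, in electronic energy in the gas phase, the change from B3LYP-D3(BJ)/def2-SVP to ωB97X-D/6-311+G(d,p)//B3LYP-D3(BJ)/def2-SVP moves the barrier, counted from the reactant at its lowest located minimum, by 0.8 kcal/mol, which counts as about the same.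

It remains to ask where the step leads. The step finishes with a reaction energy in electronic energy between the minima at the two ends of the path at ωB97M-V/def2-TZVP//B3LYP-D3(BJ)/def2-SVP in the gas phase that comes to 29.5 kcal/mol. The same two minima also carry a reaction energy in electronic energy between the minima at the two ends of the path at B3LYP-D3(BJ)/def2-SVP in the gas phase that comes to 38.1 kcal/mol. Separating the molecules yields a reaction energy in electronic energy between the separate, relaxed molecules of the two sides at ωB97M-V/def2-TZVP//B3LYP-D3(BJ)/def2-SVP in the gas phase that comes to 31.8 kcal/mol. The blind forecast of 6.0 kcal/mol for the reaction energy in electronic energy between the separate, relaxed molecules of the two sides at ωB97M-V/def2-TZVP//B3LYP-D3(BJ)/def2-SVP in the gas phase lies 25.8 kcal/mol under the calculated value.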